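`CCO[C@H:9](C)[CH2:2][O:5][CH:6]=[O:1]`

C9 carries an ethoxy group, a methyl group and the hydrogen H9, and its fourth neighbour is C2. C2 is a methylene carbon bonded to O5, and O5 belongs to a formate group, in which C6 bears the doubly bonded O1. The step as drawn is `CCO[C@H:9](C)[CH2:2][O:5][CH:6]=[O:1]>>CCO[C:9](C)=[CH2:2].[O:5]=[CH:6][OH:1]`. The step drawn here, read from left to right, is an ester pyrolysis (syn elimination of an acid from a carboxylic or carbonic ester).

The drawing fixes what must happen: H9-O1 forms, H9-C9 breaks and C2-O5 breaks. In the drawn structures, C9-C2 rises to a double bond, O5-C6 rises to a double bond and C6-O1 drops to a single bond.

From the structures alone, the forecaster reasoned that O1, C6, O5, C2, C9 and H9 would form a ring of six atoms. The forecaster thought that this ring would allow every bond change in one motion. The path should then run as a single stage, with no intermediate and no hidden second phase. The hydrogen transfer should be a single motion, so the loss of H9 from C9 and its capture by O1 should go hand in hand. Bond breaking and bond making were expected to be comparably developed, so the transition state should sit midway along the path. The forecaster expected the ethoxy oxygen on C9 to ease the transition state somewhat, and it reasoned that the primary carbon C2 would get no such help. The barrier should therefore be typical of thermal eliminations, but shaved a bit.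

What follows is electronic energy at B3LYP-D3(BJ)/def2-SVP in the gas phase wherever nothing else is named, with each barrier counted from the minimum at the reactant end of the path. Bond orders are Wiberg bond orders in the IAO basis. The atoms to watch along the path are H9, with its old partner C9 and its new partner O1, and the pair C2 and O5. At 3% of the stretch of the path in which the bonds change the electronic energy at B3LYP-D3(BJ)/def2-SVP in the gas phase is 24.2 kcal/mol above the minimum at the reactant end of the path, with H9-O1 at 1.75 Å (bond order 0.05), H9-C9 at 1.08 Å (0.86), C2-O5 at 1.52 Å (0.88).

For H9 and the pair C2 and O5 again, at 50% of that stretch the energy is 47.6 kcal/mol, with H9-O1 at 1.60 Å (bond order 0.12), H9-C9 at 1.11 Å (0.74), C2-O5 at 1.90 Å (0.63). The point at 50% of that stretch is not the path's end: its energy stands 45.4 kcal/mol above the minimum at the product end of the path. The step carries a reaction energy of 2.2 kcal/mol in electronic energy between the minima at the two ends of the path at B3LYP-D3(BJ)/def2-SVP in the gas phase.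

Where does the transition state lie? The transition state lies at 69% of the stretch of the path in which the bonds change. The blind forecast that the transition state would be central holds: the three forming and breaking bonds have made 48% of their change in bond order at the transition state, on average: by that measure (under 40% early, over 60% late) it is central; where it lies on the way, in per cent of the stretch, is another measure.

How high does it stand? The calculation gives a barrier of 58.4 kcal/mol in electronic energy above the minimum at the reactant end of the path at ωB97M-V/def2-TZVP//B3LYP-D3(BJ)/def2-SVP in the gas phase. Beside it stands a barrier of 53.1 kcal/mol in electronic energy above the minimum at the reactant end of the path at B3LYP-D3(BJ)/def2-SVP in the gas phase. The blind forecast of 46.0 kcal/mol for the barrier in electronic energy above the minimum at the reactant end of the path at B3LYP-D3(BJ)/def2-SVP in the gas phase lies 7.1 kcal/mol under the calculated value.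

Do H9-C9 and H9-O1 change in step, or one after the other? H9-C9 is half changed at 71% of the stretch of the path in which the bonds change, and H9-O1 is half changed at 73% of that stretch. The blind forecast that the two bonds would change together along the path is left without a verdict here.

In how many stages does the path run? The forecast that the path would run in one stage holds: the path runs in one stage.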